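`O=c1o[cH:6][cH:3][cH:1][c:2]1F.c1coc([C:8]#[CH:4])n1>>O=C1O[C@@H:6]2[CH:3]=[CH:1][C@@:2]1(F)[C:8](c1ncco1)=[CH:4]2`

`O=c1o[cH:6][cH:3][cH:1][c:2]1F.[CH:8]#[CH:4]>>O=C1O[C@H:6]2[CH:3]=[CH:1][C@:2]1(F)[CH:8]=[CH:4]2`

Read from left to right, both reactions drawn here are of one class: each is a Diels-Alder reaction of a 2-pyrone with an alkyne.

Same in both: the diene partner, a six-membered lactone ring holding the ring oxygen, the carbonyl carbon and four further carbons, C6, C3, C1 and C2, in that order around the ring. C6 carries a hydrogen and is bonded to the ring oxygen; C2 carries fluorine and is bonded to the carbonyl carbon. The partner in each case is an alkyne, C8 triply bonded to C4, with a hydrogen on C4.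

Two bonds form in both reactions, C2-C8 and C6-C4, joining the two ends of the diene to the two alkyne carbons. No bond is drawn as breaking. C8-C4 goes from a triple to a double bond, C1-C3 gains double-bond character, and C2-C1 and C3-C6 each drop to a single bond.

The one change is the group on C8. In the hydrogen member, C8 carries a hydrogen and the alkyne is ethyne. In the oxazol-2-yl member, C8 carries a five-membered oxazole ring, attached through its carbon between the ring oxygen and the ring nitrogen. That group therefore sits directly on a reacting atom, one that gains a bond to C2.

Each product is a bridged bicyclic lactone. C2 and C6 are the bridgeheads, linked by three two-atom bridges: the lactone unit, C1-C3 and C8-C4, the last two each a carbon-carbon double bond.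

Every barrier below is an electronic energy in the gas phase; the geometries come from B3LYP-D3(BJ)/def2-SVP for both levels; a gap is called only where it is larger than 1.0 kcal/mol; a barrier means, for both members, the height above the separated molecules.

The oxazol-2-yl member comes to a barrier of 24.1 kcal/mol at B3LYP/def2-SVP, the hydrogen member to one of 24.1 kcal/mol, alike to the tenth and so too close to call.

At B3LYP-D3(BJ)/def2-SVP the barrier is 15.4 kcal/mol for the oxazol-2-yl member and 17.4 kcal/mol for the hydrogen member: the oxazol-2-yl member has the lower barrier, by 2.0 kcal/mol.

Between B3LYP/def2-SVP and B3LYP-D3(BJ)/def2-SVP the two barriers move by -8.7 kcal/mol (the oxazol-2-yl member) and -6.7 kcal/mol (the hydrogen member); the gap, the hydrogen member's barrier less the oxazol-2-yl member's, goes from 0.0 kcal/mol to +2.0 kcal/mol: a move of 2.0 kcal/mol.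

Taking the counted pairs of the class together, 533 pairs of 315 reactions, a single barrier moves by a median of 9.3 kcal/mol, the gap of a pair by a median of 0.9 kcal/mol, signs left aside; eight of ten gaps stay within 2.0 kcal/mol; among the 329 pairs with a called gap at B3LYP/def2-SVP the order is the same at B3LYP-D3(BJ)/def2-SVP for 238, the other way round for 6 and too close to call for 85; this pair is among those counted.

For a further pair of this class, take the gap at B3LYP/def2-SVP as the estimate of the gap at B3LYP-D3(BJ)/def2-SVP, usually to within 2.0 kcal/mol; against a gap's 0.9 kcal/mol, a barrier's own median move is 9.3 kcal/mol: twice as much or more; these numbers are on the change of level alone, not on how true either level is.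

The gap of this pair moves by 2.0 kcal/mol, which lies within the 2.0 kcal/mol that covers eight cases of ten; at B3LYP/def2-SVP the two are too close to call; at B3LYP-D3(BJ)/def2-SVP the oxazol-2-yl member has the lower barrier.

How often such an estimate holds was counted on some computed cases of the class; for further cases it may hold less often.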